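Let us start from the step as drawn: `C[C:6](=O)[O:9]/[C:8](C)=[CH:2]\[C:7](c1cccc(Cl)c1)=[O:3]>>C[C:6](=O)[O:3]/[C:7](c1cccc(Cl)c1)=[CH:2]\[C:8](C)=[O:9]`. What sits on the reacting atoms in the left-hand structure? C6 is the carbonyl carbon of an acetyl group: it carries a methyl group and a doubly bonded oxygen of its own, and it is attached to O9. O9 is attached in turn to C8, which carries a second methyl group and a double bond to C2. C2 carries one hydrogen and links C8 to C7. C7 carries a meta-chlorophenyl group and a double bond to O3. So you have an enol ester at the methyl end of the chain and an aryl ketone at the other end.

Now look across the double bond between C8 and C2. O9 and C7 stand on the same side of it, and O9 and O3 are linked through the chain of carbons C8, C2 and C7.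

What do you find in the right-hand structure? The acetyl group sits on O3, and O9 is the carbonyl oxygen of a methyl ketone on C8. The carbon-carbon double bond stands between C7 and C2, with O3 and C8 on the same side of it. The two ends of the chain have swapped roles: the aryl end is the enol ester, and the methyl end is the ketone. Has anything been added or lost? No: the two structures are isomers, and the acetyl group has simply changed oxygens. The chlorine and the phenyl ring take no part, as none of their bonds changes.

How high is the barrier to this transfer?

Energies are electronic, at B3LYP-D3(BJ)/def2-SVP; the barrier is counted from the minimum at the reactant end of the path; each number in a solvent rests on single points at the gas-phase geometries and is set against the gas phase; 0.5 kcal/mol or less counts as about the same. The calculation gives the transfer of C6 from O9 to O3 a barrier of 12.0 kcal/mol in the gas phase. For acetonitrile, the conductor-like model raises the barrier by 0.4 kcal/mol; SMD leaves it unchanged to the tenth of a kcal/mol: both count as about the same as in the gas phase. For toluene, the conductor-like model raises the barrier by 0.3 kcal/mol; SMD lowers it by 0.2 kcal/mol: both count as about the same as in the gas phase. In the conductor-like model the barrier comes out about the same in acetonitrile and in toluene: 0.1 kcal/mol apart. The charges are IAO charges. The labelled atoms are the acetyl carbon C6, the oxygens O3 and O9, and the chain carbons C7, C2 and C8: O3-C6 forms, O9-C6 breaks, C7-C2 and C8-O9 rise to double bonds, and O3-C7 and C2-C8 drop to single bonds. The labelled atoms bear 0.13 e more charge, whatever its sign, at the transition state than at the reactant end of the path. Of every 100 steps computed alike whose labelled atoms bear over 0.10 e more charge, signs aside, at the transition state, acetonitrile in the conductor-like model lowers the barrier in 62, leaves it about the same in 21 and raises it in 17: this step is one of the 21 with about the same barrier; in SMD acetonitrile leaves this step's barrier about the same.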